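`[Au+:1]<-1(<-[P:5](C)(C)C)<-[C:2](#[C:4]1C)c1c(ccc(c1)S(NC(c1ccc(CC)cc1)=O)(=O)=O)[NH2:3]>>[Au:1](<-[P:5](C)(C)C)[C:2]1c2c(ccc(c2)S(=O)(NC(=O)c2ccc(cc2)CC)=O)[NH2+:3][C:4]=1C`

As drawn, C4-N3 forms while Au1-C4 breaks. What happens here is the attack of an ortho heteroatom on an aryl alkyne bound to gold. Au1 sits side-on on C2-C4, and C4 carries a methyl group. The benzene ring bears the amino nitrogen N3 on the carbon next to the one holding C2, and para to N3 it carries a sulfonyl group that leads on to a para-ethylbenzoyl acyl sulfonamide. After the step, a five-membered ring contains C2, C4 and N3, with Au1 on C2. A neural network potential named OrbMol v2 produced both geometries and energies. At the start Au1 bears trimethylphosphine. This is a single step of the cycle, from a complex treated as already formed. The whole is a singly charged cation, treated without a counterion.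

The forecaster had the drawing, the kind of step, the method and a note on the starting form, and no number. The forecaster pictured gold sliding toward C2, helped by the strong donor opposite, and turning C2 into a vinyl-gold carbon while C4, whose methyl group could stabilise developing positive charge, bent toward N3. It judged N3 a weak nucleophile, its electrons shared with the arene and drained further by the sulfonyl group para to it. It also reasoned that the five-membered closure was strained, with the alkyne needing a substantial bend before overlap became good. With no base present, the forecaster reasoned that the product had to keep a full ammonium charge on N3, and it expected a step only mildly favourable or near neutral, with a fairly late saddle point. Even so, cationic gold activated the alkyne strongly, and the forecaster settled on a moderate barrier, above that of an electron-rich aniline. At the transition state it pictured the new bond partly made and the metal largely slipped onto C2.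

Now the calculation. OrbMol v2 imitates ωB97M-V/def2-TZVPD; a small network taught at that level on similar steps corrected the electronic energies. Zero-point energy is left out of the electronic energies. The measure is gas-phase electronic energy, from the first minimum. This step has an 18.6 kcal/mol barrier. One starting conformer lies behind the barrier. The guess for the barrier, 14.0 kcal/mol, was 4.6 kcal/mol too low. The second minimum sits 1.0 kcal/mol above the first, and that leaves a return barrier of 17.6 kcal/mol.

Now the geometry. Au1-C2 moves from 2.29 Å through 2.11 Å in the transition structure to 2.07 Å. Before the step C2-C4 is 1.23 Å, at the saddle point 1.26 Å, after the step 1.33 Å. At the transition state the angle Au1-C2-C4 comes to 117°; it is 76° before the step and 136° after the step. The angle P5-Au1-C2 is 165° at the transition state and 166° after the step. At the transition state C4-N3 is 2.29 Å, after the step 1.53 Å. The guess for C4-N3 at the transition state, 2.02 Å, was 0.27 Å too short. Au1-C4 is 2.32 Å before the step, 2.91 Å at the saddle and 3.17 Å after the step. The forecast of 2.80 Å for Au1-C4 in the transition state came out 0.11 Å too short.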